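`C[NH:4]/[C:5](N)=[N:1]\[CH:6]=O`

Look at the reaction and ask which bonds at N4, C5, N1 and C6 have to be made and which have to be broken: `C[NH:4]/[C:5](N)=[N:1]\[CH:6]=O>>C[NH:4][CH:6]=O.N[C:5]#[N:1]`. The steps of one class all share one pattern of changing bonds between the same elements; in this step a carbon-nitrogen bond forms, two carbon-nitrogen bonds break and a carbon-nitrogen double bond becomes a triple bond; the members are steps that start from one molecule, taken from a public data set and computed anew. The class takes in which changing bonds share an atom and leaves out all else in a structure; in size the members go up to 9 non-hydrogen atoms. What is the starting molecule? It is a guanidine, `C[NH:4]/[C:5](N)=[N:1]\[CH:6]=O`, whose carbon C5 carries three nitrogens: N4, which bears a methyl group and one hydrogen; an amino group; and N1, joined to C5 by the double bond. N1 also bears the formyl group, whose carbon C6 has one hydrogen and the oxygen. Where do you find the two atoms of the new bond? N4 stands on C5 and C6 stands on N1, so N4-C6 joins atoms at the two ends of C5-N1. N4-C6 forms, C6-N1 breaks, N4-C5 breaks, and C5-N1 rises to a triple bond. At the saddle point the reacting atoms N4, C5, N1 and C6 form a ring of four atoms. What comes out? Two molecules: `C[NH:4][CH:6]=O`, methylformamide, in which N4 now bears the formyl carbon C6 in place of C5, and `[N:1]#[C:5]N`, cyanamide, in which C5 bears the amino group and the triple bond to N1. The two barriers are taken from the minimum at the reactant end of the path; one level serves throughout, B3LYP-D3(BJ)/def2-SVP in the gas phase, for geometries and harmonic frequencies too; in this class one molecule passes through the saddle point. Vibrations keep half a quantum each even at absolute zero: the zero-point energy; its change on the way to the saddle point goes into the barrier. In electronic energy the barrier is 75.0 kcal/mol, with zero-point energy 73.0 kcal/mol: this step's correction comes to -2.0 kcal/mol. In the 36 steps counted for this class the median correction is -2.2 kcal/mol, four in five from -2.9 kcal/mol to -1.9 kcal/mol; this step's correction lies inside that range. With only the electronic barrier of a further step in hand: take off 2.2 kcal/mol, keep 0.7 kcal/mol as margin; at least four of five counted steps lay inside. Applied here the rule yields 72.8 kcal/mol, the calculation 73.0 kcal/mol; that leaves 0.2 kcal/mol, which is inside the margin.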